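Which bonds are lost, and which are new, in the step `C[n:4]1[n:1][c:5](-c2ccc(Br)cc2)[o:9][c:8]1=O>>C[N-:4][N+:1]#[C:5]c1ccc(Br)cc1.O=[C:8]=[O:9]`?

A methyl group sits on N4, a para-bromophenyl group sits on C5, and C8 carries a carbonyl oxygen outside the ring. N1 and O9 carry no group beyond their ring neighbours.

As drawn, from left to right, this step is a loss of carbon dioxide from a 1,3,4-oxadiazol-2(3H)-one to a nitrile imine.

The reactant `C[n:4]1[n:1][c:5](-c2ccc(Br)cc2)[o:9][c:8]1=O` is a single molecule built on a five-membered ring that holds two nitrogens, one oxygen and two carbons. Within it, N4 is bonded to N1 and C8, C5 is bonded to N1 and O9, and O9 is bonded to C8. It bears no formal charges.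

The product side holds two molecules. In the open-chain molecule `C[N-:4][N+:1]#[C:5]c1ccc(Br)cc1`, N4 has a negative formal charge and is bonded to N1, which has a positive formal charge, and N1 shares a triple bond with C5. The other product, `O=[C:8]=[O:9]`, is carbon dioxide, made up of C8, O9 and the carbonyl oxygen.

Two bonds break, C5-O9 and N4-C8, and the ring opens at these two places. C8-O9 rises to a double bond. No bond joins a pair of atoms that stood apart in the reactant.

All energies are electronic energies in the gas phase; each reaction energy is taken between the separate, relaxed molecules of the two sides; one set of geometries, optimised at B3LYP-D3(BJ)/def2-SVP, serves both levels. For this step the calculation gives a reaction energy of 45.5 kcal/mol at B3LYP/def2-SVP and of 49.9 kcal/mol at B3LYP-D3(BJ)/def2-SVP; the shift is +4.4 kcal/mol. Over 111 counted steps of this class, shifts run from +3.9 kcal/mol to +5.1 kcal/mol in eight cases of ten, with a median of +4.6 kcal/mol; among those counted, this step lies inside that span. On a further step of the class, the estimate of the reaction energy at B3LYP-D3(BJ)/def2-SVP is the value at B3LYP/def2-SVP plus 4.6 kcal/mol, allowing 0.7 kcal/mol, that span's farthest reach from its median; the margin tells how well the one level can stand in for the other in this class, not how accurate either is. For this step the rule yields 45.5 kcal/mol plus 4.6 kcal/mol, that is 50.1 kcal/mol; the calculation at B3LYP-D3(BJ)/def2-SVP has 49.9 kcal/mol, a gap of 0.2 kcal/mol, inside the margin.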